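The bonds to be made and broken stand in the labelled reaction `C/[N:6]=[CH:5]/[O:2][c:9]1ccc(-c2ccco2)cn1>>C[N:6]([CH:5]=[O:2])[c:9]1ccc(-c2ccco2)cn1`: C9-N6 forms and C9-O2 breaks. C9 is the ring carbon next to the ring nitrogen, and it carries O2 on the left of the arrow and N6 on the right. The methyl group stays on N6, and the furan ring stays where it is drawn on the six-membered ring. C5 remains joined to both O2 and N6: the O2-C5 bond rises to a double bond and the C5-N6 bond drops to a single bond. As drawn, from left to right, this step is a Chapman rearrangement. The ring carbon thus trades oxygen for nitrogen, and C5 ends as the carbon of a formyl group on N6.

How high is the saddle point between these two structures? Which kind of energy is being quoted when one height is named, and from which minimum does the count begin? The bare electronic energy is the place to start. The setting, unless another is named: electronic energy, ωB97M-V/def2-TZVP//B3LYP-D3(BJ)/def2-SVP, the gas phase, with a barrier measured from the reactant at its lowest located minimum. Here the calculation finds a barrier of 39.6 kcal/mol in electronic energy above the reactant at its lowest located minimum at ωB97M-V/def2-TZVP//B3LYP-D3(BJ)/def2-SVP in the gas phase.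

Zero-point energy is the next term, and with it the saddle point stands at a barrier of 38.0 kcal/mol in electronic energy with zero-point energy above the reactant at its lowest located minimum at ωB97M-V/def2-TZVP//B3LYP-D3(BJ)/def2-SVP in the gas phase. Enthalpy comes next, with a barrier of 37.9 kcal/mol in enthalpy above the reactant at its lowest located minimum at ωB97M-V/def2-TZVP//B3LYP-D3(BJ)/def2-SVP in the gas phase. Free energy in its harmonic form gives a barrier of 38.3 kcal/mol in free energy (harmonic, 1 atm) above the reactant at its lowest located minimum at ωB97M-V/def2-TZVP//B3LYP-D3(BJ)/def2-SVP in the gas phase. At B3LYP-D3(BJ)/def2-SVP in the gas phase, free energy (harmonic, 1 atm) in place of electronic energy lowers the barrier, counted from the reactant at its lowest located minimum, by 1.3 kcal/mol. A change of standard state in the harmonic form leads to a barrier of 38.3 kcal/mol in free energy (harmonic, 1 M) above the reactant at its lowest located minimum at ωB97M-V/def2-TZVP//B3LYP-D3(BJ)/def2-SVP in the gas phase.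

The treatment of low modes after Grimme gives each vibration an entropy between that of a harmonic oscillator and that of a free rotor, the closer to the rotor the softer the vibration, while zero-point energy and enthalpy stay harmonic. With that treatment, free energy yields a barrier of 38.1 kcal/mol in free energy (low modes after Grimme, 1 atm) above the reactant at its lowest located minimum at ωB97M-V/def2-TZVP//B3LYP-D3(BJ)/def2-SVP in the gas phase. The same treatment in the other standard state yields a barrier of 38.1 kcal/mol in free energy (low modes after Grimme, 1 M) above the reactant at its lowest located minimum at ωB97M-V/def2-TZVP//B3LYP-D3(BJ)/def2-SVP in the gas phase.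

From where is the count made? One molecule enters this step, and the minimum at the reactant end of the path is a starting point of its own. Back in electronic energy, the path has a barrier of 39.9 kcal/mol in electronic energy above the minimum at the reactant end of the path at ωB97M-V/def2-TZVP//B3LYP-D3(BJ)/def2-SVP in the gas phase.

Where does the step lead? The step shows a reaction energy of -21.2 kcal/mol in electronic energy between the minima at the two ends of the path at ωB97M-V/def2-TZVP//B3LYP-D3(BJ)/def2-SVP in the gas phase. The path shows a reaction energy of -25.3 kcal/mol in electronic energy between the minima at the two ends of the path at B3LYP-D3(BJ)/def2-SVP in the gas phase.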